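How high is the barrier of this step, and how long are the bonds to the moving hydrogens at the saddle point?

Good question, so let us take it patiently and begin with what the forecaster could see. It had the structures, the bonds that change, the level, the medium and what was asked. It had no number of the calculation. Here is the step as drawn: `c1ccccc1O[C@@:10](OC(C)(C)C)([O-:4])[NH2+:9][C@@H](C#Cc1cnc(s1)Oc1ccc(cc1)Oc1ccccc1)C.c1cc[c:1]([nH:6]c1)=[O:2]>>[NH:9]([C@@:10](Oc1ccccc1)([OH:4])OC(C)(C)C)[C@@H](C#Cc1cnc(Oc2ccc(cc2)Oc2ccccc2)s1)C.[OH:2][c:1]1[n:6]cccc1`

What happens here is a proton relay by way of 2-pyridone that turns a zwitterionic tetrahedral adduct into the neutral one.

Read the left side first. In the adduct, C10 carries a negatively charged O4, and the positively charged N9 bears H9. In the pyridone, N6 bears H6, and C1 bears O2 by a double bond. Two bonds form, O4-H6 and H9-O2. Two bonds break, N9-H9 and N6-H6.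

Now the forecaster's reasoning, which used these structures alone. The forecaster reasoned that the charge-separated reactant would be poorly stabilised. The forecaster thought that the alkoxide oxygen would be strongly basic and that the ammonium nitrogen would be strongly acidic. The forecaster judged that the pyridone would suit this pair well. Neutralising the charges should release a great deal of energy, and the minimum of the reactant should be shallow. The forecaster expected a small barrier.

The two hydrogens came next in its thinking. The forecaster argued that the alkoxide would be the strongest driving partner, so H6 should be the more advanced proton. The forecaster expected N6-H6 to be clearly stretched at the transition state. It expected N9-H9 to be only modestly stretched at that point, since the pyridone should first take on anionic character.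

Now we can turn to the calculation.

Behind energies and geometries stands OrbMol v2, a neural network potential.

For the energies, barriers count from the reactant-side minimum, in gas-phase free energy (Grimme's treatment of low modes, 1 atm and 298 K), save where noted; in that minimum the molecules form one complex.

The two sides of the step differ by a reaction energy of -2.5 kcal/mol between the minima at either end, where the products stay together as one complex. The climb between them comes out as a 1.6 kcal/mol barrier. The barrier comes from one starting conformer.

The blind forecast of 2.0 kcal/mol for the barrier lies 0.4 kcal/mol over the calculated value.

Next come the atoms at the transition state, and the two receiving oxygens are a good place to look. H9-O2 at the saddle, 1.18 Å, is shorter than O4-H6, 1.38 Å. The product has an O4-H6 distance of 1.00 Å at the path's end and H9-O2 measuring 0.99 Å at the path's product end.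

Lengths are one measure and bond orders are another. GFN2-xTB supplied the Wiberg bond orders. The saddle point carries an O4-H6 bond order of 0.26 in the transition structure and an H9-O2 bond order of 0.48. The two carbon-oxygen bonds beside them show a C10-O4 bond order of 1.19 and an O2-C1 bond order of 1.32.

Now take the pyridone's hydrogen H6. The optimised structures have N6-H6 of length 1.04 Å at the path's start and N6-H6 measuring 1.13 Å at the saddle.

The guess of 1.20 Å for N6-H6 is 0.07 Å longer than the calculated value.

The same bond at the saddle point shows an N6-H6 bond order of 0.63.

That leaves the hydrogen on the adduct, H9. At the transition state its bond to the nitrogen shows an N9-H9 bond order of 0.39 in the transition structure. The optimised structures have N9-H9 measuring 1.05 Å at the reactant end and N9-H9 measuring 1.34 Å at the saddle point.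

The forecast of 1.10 Å for N9-H9 is 0.24 Å shorter than the calculated value. The guess that H6 would be the more advanced proton did not hold, since H9 is further along at the saddle. The potential mimics ωB97M-V/def2-TZVPD. A shift fitted to DFT on related steps lowered the energy of the saddle point by three tenths of a kcal/mol.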